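`Cl[C:3]1=[CH:5][CH2:2][S:8][CH:6]=[CH:9]1`

What happens to this chlorine-bearing sulfur ring along its reaction path, and how high is the climb?

Start with what sits around the reacting atoms. The ring counts six atoms. S8 is joined to C2 on one side and to C6 on the other. C2 is a methylene group attached to C5, and C5 is double-bonded to C3, the carbon that bears the chlorine. C3 is also joined to C9, which is double-bonded to C6. Now put the two sides next to each other: `Cl[C:3]1=[CH:5][CH2:2][S:8][CH:6]=[CH:9]1>>Cl/[C:3]([CH:5]=[CH2:2])=[CH:9]/[CH:6]=[S:8]`. Reading across the arrow, S8-C2 breaks, C2-C5, C3-C9 and S8-C6 each rise to a double bond, and C5-C3 and C9-C6 each drop to a single bond.

The step drawn here, read from left to right, is a six-electron ring opening of a 2H-thiopyran, in which the bond from sulfur to the saturated ring carbon breaks, to an open-chain thiocarbonyl compound with a cis middle double bond.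

From the structures alone, the forecaster reasoned that these bond changes would be concerted, with a single transition state and one continuous stage. The forecaster reasoned that the weak pi bond of the thiocarbonyl group would leave the ring as the more stable form. An opening that ran uphill should then have a transition state resembling the open chain, and the forecaster concluded that it would be late. The forecaster judged that the barrier would come from breaking a carbon-sulfur bond in concert with the shift of the double bonds.

Now let us walk the path. The setting, unless another is named: electronic energy, B3LYP-D3(BJ)/def2-SVP, the gas phase, with a barrier measured from the minimum at the reactant end of the path. Bond orders are Wiberg bond orders in the IAO basis and charges are IAO charges.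

Keep your eye on the atoms S8 and C2: once 4% of the stretch of the path in which the bonds change lies behind, the electronic energy at B3LYP-D3(BJ)/def2-SVP in the gas phase has come to 5.5 kcal/mol above the minimum at the reactant end of the path; S8-C2 measures 1.99 Å (bond order 0.93).

Where does the transition state lie? The transition state is reached at 66% of the stretch of the path in which the bonds change. Look again at S8-C2 there: once 66% of the stretch of the path in which the bonds change lies behind, the electronic energy at B3LYP-D3(BJ)/def2-SVP in the gas phase has come to 22.3 kcal/mol above the minimum at the reactant end of the path; S8-C2 measures 2.61 Å (bond order 0.30).

On the position of this saddle point: the blind forecast that the transition state would be late holds: at the transition state the breaking bond stands at 75% of its change in bond order; under 40% counts as early and over 60% as late, so it is late; the per cent of the stretch measures something else, the place on the way.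

The blind forecast that the path would run in one stage holds: along the path the bonds change in one stage.

How high is the climb? The calculation gives a barrier that comes to 30.5 kcal/mol in electronic energy above the minimum at the reactant end of the path at ωB97M-V/def2-TZVP//B3LYP-D3(BJ)/def2-SVP in the gas phase. The path's own profile has a barrier that comes to 22.3 kcal/mol in electronic energy above the minimum at the reactant end of the path at B3LYP-D3(BJ)/def2-SVP in the gas phase. The blind forecast of 33.0 kcal/mol for the barrier in electronic energy above the minimum at the reactant end of the path at B3LYP-D3(BJ)/def2-SVP in the gas phase was 10.7 kcal/mol too high.

At 66% of the stretch of the path in which the bonds change, the path is not yet at its end: the energy there lies 2.6 kcal/mol above the minimum at the product end of the path. The step as a whole has a reaction energy that comes to 19.7 kcal/mol in electronic energy between the minima at the two ends of the path at B3LYP-D3(BJ)/def2-SVP in the gas phase.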